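`[CH:2]#[N+:1][CH2-:6].COC[C:4]#[CH:9]>>COC[C:4]1=[CH:9][CH2:6][N:1]=[CH:2]1`

`[CH:2]#[N+:1][CH2-:6].c1ccc([C:4]#[CH:9])nc1>>c1ccc([C:4]2=[CH:9][CH2:6][N:1]=[CH:2]2)nc1`

The pair shown is made of two reactions of a single class: each time, from left to right as drawn, a 1,3-dipolar cycloaddition of a nitrile ylide to an alkyne.

The methoxymethyl member and the 2-pyridyl member share one left-hand partner, `[CH:2]#[N+:1][CH2-:6]`: the chain C2, N1, C6, with a triple bond between C2 and N1, a positive formal charge on N1 and a negative formal charge on C6. The second left-hand partner is a terminal alkyne, `[CH:9]#[C:4]COC` in the methoxymethyl member and `[CH:9]#[C:4]c1ccccn1` in the 2-pyridyl member, with a triple bond between C4 and C9 and a hydrogen on C9. Each right-hand side is one uncharged molecule, `COC[C:4]1=[CH:9][CH2:6][N:1]=[CH:2]1` and `[CH:2]1=[N:1][CH2:6][CH:9]=[C:4]1c1ccccn1` respectively, with a five-membered ring of C2, N1, C6, C9 and C4. The new bonds are C2-C4 and C6-C9. Both triple bonds are gone: C4-C9 is drawn as a double bond on the right-hand side, and so is the carbon-nitrogen bond between C2 and N1. The one changed group is the substituent on C4. In the methoxymethyl member, its methylene carbon is attached to C4 and carries the methoxy oxygen. In the 2-pyridyl member, a six-membered ring is attached to C4 through the ring carbon next to the ring nitrogen. On both sides the group stands directly on C4, an atom whose bonds change: an alkyne carbon on the left, a ring carbon bonded to C2 and C9 on the right.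

Right-hand side less left-hand side, taken between the separate, relaxed molecules of the two sides: that is either member's reaction energy; the structures of reactants and products were optimised once, in the gas phase, and both media use them; two reaction energies within 1.0 kcal/mol of each other are too close to call; otherwise the more negative one is named as the lower; what is compared throughout is the electronic reaction energy at B3LYP-D3(BJ)/def2-SVP.

The methoxymethyl member has a reaction energy of -93.7 kcal/mol in the gas phase, the 2-pyridyl member one of -95.7 kcal/mol; the difference comes to 2.0 kcal/mol, and the lower value belongs to the 2-pyridyl member.

In a conductor-like polarizable continuum model of toluene the methoxymethyl member shows a reaction energy of -93.0 kcal/mol, the 2-pyridyl member one of -94.7 kcal/mol, so that the 2-pyridyl member lies 1.7 kcal/mol lower.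

The difference, the 2-pyridyl member's reaction energy less the methoxymethyl member's, is itself a reaction energy: that of a formal exchange, the 2-pyridyl member's reaction run forwards and the methoxymethyl member's run backwards.

The shifts from the gas phase to the conductor-like model of toluene are +0.7 kcal/mol (the methoxymethyl member) and +1.0 kcal/mol (the 2-pyridyl member); with its sign, the difference is -2.0 kcal/mol before and -1.7 kcal/mol after the change, 0.3 kcal/mol apart.

From 305 reactions of this class 330 pairs were formed and counted: the median sizes are 0.6 kcal/mol for the shift of a reaction energy and 0.2 kcal/mol for the change of a difference; in eight pairs out of ten the change stays at 0.3 kcal/mol or less; ranking is possible in the gas phase for 193 pairs: in the conductor-like model of toluene the ranking comes out the same in 183, opposite in none, too close to call in 10; this pair was itself counted for the class.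

If a pair is a new one of this class, the difference in the gas phase is kept as the estimate in the conductor-like model of toluene, with 0.3 kcal/mol either way covering eight cases out of ten; in 183 of the 193 ranked pairs the lower member stays the same; single reaction energies are shifted at least twice as much, 0.6 kcal/mol against 0.2 kcal/mol in the median; whether the continuum model is right in itself, these counts do not say.

This pair: a change of 0.3 kcal/mol in the difference, within the 0.3 kcal/mol that covers eight pairs in ten; the ranking is the same both times: the 2-pyridyl member lies lower in the gas phase and in the conductor-like model of toluene.

How often such an estimate holds was counted on some computed cases of the class; for further cases it may hold less often.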